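The forecaster thought the two ends of the dipole would meet the alkene the less natural way round.

The step drawn here, read from left to right, is a 1,3-dipolar cycloaddition of a nitrile oxide to an alkene.

Partner A is `[O-:9][N+:4]#[C:1]Cl`, which bears C1, N4 and O9, and partner B is `C=CCOC(=O)[CH:8]=[CH2:6]`, which bears C6 and C8.

I read the drawn product before anything else. C1 carries the chlorine. C8 carries the ester group, and C6 is the terminal carbon. C1-C8 forms. O9-C6 forms. C8-C6 drops to a single bond, and C1-N4 drops from a triple to a double bond. So two bonds form and a ring of five atoms closes. C1, N4, O9, C6 and C8 make up that ring.

Now I follow the forecaster's line. The forecaster argued that the carbon end of the dipole would prefer the terminal carbon. It reasoned that C1 would therefore be poorly paired with C8. The forecaster judged that the barrier would stand above that of a well-matched pair. It reasoned that the chlorine would lower the frontier orbitals of the dipole and keep it reactive. The ester should activate the alkene as well. The forecaster settled on one figure from those two pulls, counted from the separated molecules, and it expected that figure to stay moderate.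

Next the forecaster thought about the forming distances. It reasoned that the oxygen would meet the terminal carbon poorly. It expected the two distances to be fairly similar, with C1-C8 the shorter one and O9-C6 the longer one. The forecaster expected both to be long beside the final single bonds. It expected the double bond and the triple bond to stay close to their starting lengths. The forecaster concluded that the transition state would be early.

That forecast is on the table. I commit to nothing of my own. Now I open the calculation.

What follows is electronic energy with zero-point energy at ωB97M-V/def2-TZVP on geometries from B3LYP-D3(BJ)/def2-SVP in the gas phase wherever nothing else is named, with each barrier counted from the separated molecules.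

How high is the step? The calculation gives a barrier in electronic energy with zero-point energy above the separated molecules at ωB97M-V/def2-TZVP//B3LYP-D3(BJ)/def2-SVP in the gas phase that comes to 8.4 kcal/mol. The blind forecast of 13.0 kcal/mol for the barrier in electronic energy with zero-point energy above the separated molecules at ωB97M-V/def2-TZVP//B3LYP-D3(BJ)/def2-SVP in the gas phase was 4.6 kcal/mol too high.

Where does the step end? Next comes a reaction energy in electronic energy with zero-point energy between the separate, relaxed molecules of the two sides at ωB97M-V/def2-TZVP//B3LYP-D3(BJ)/def2-SVP in the gas phase that comes to -52.8 kcal/mol.

What does each partner pay to reach the transition state? The electronic distortion energy of partner B at B3LYP-D3(BJ)/def2-SVP in the gas phase, 3.1 kcal/mol, is smaller than that of partner A, 14.1 kcal/mol. Next I read an electronic interaction energy of -15.7 kcal/mol between the two distorted partners at the transition state at B3LYP-D3(BJ)/def2-SVP in the gas phase.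

How long are the forming bonds? I take the carbon-carbon bond now. In the calculation the step closes with C1-C8 measuring 1.51 Å at the product end of the path. Then comes C1-C8 measuring 2.30 Å at the transition state. The forecast of 2.25 Å for C1-C8 was 0.05 Å too short, which counts as a hit.

I move to the carbon-oxygen bond. The ring ends with O9-C6 measuring 1.45 Å at the product end of the path. My second look gives O9-C6 measuring 2.28 Å at the transition state. The forecast of 2.40 Å for O9-C6 was 0.12 Å too long, which counts as a hit.

Lengths are settled, so I turn to electrons. The bond orders are of Wiberg's kind, in the IAO basis and the charges are IAO charges, at B3LYP-D3(BJ)/def2-SVP.

Does charge pass between the partners? The computed values are a net charge of 0.00 e on partner A at the transition state and a net charge of 0.00 e on partner B at the transition state.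

What about the atoms that bond? At the carbon of the dipole I read a charge of -0.10 e on C1 at the reactant end of the path and a charge of -0.05 e on C1 at the transition state. The oxygen end shows a charge of -0.36 e on O9 at the reactant end of the path and a charge of -0.30 e on O9 at the transition state. On the ester-bearing carbon I find a charge of -0.19 e on C8 at the reactant end of the path and a charge of -0.21 e on C8 at the transition state. The terminal carbon shows a charge of -0.23 e on C6 at the reactant end of the path and a charge of -0.21 e on C6 at the transition state.

And the bonds that lose order? The structure carries a C1-N4 bond order of 2.07, a C8-C6 bond order of 1.63 and an O9-N4 bond order of 1.40.

How far have the new bonds come? The bond order of C1-C8 at the transition state, 0.23, and that of O9-C6, 0.24, are about the same. C1-C8 stands at 24% of its change in bond order at the transition state. O9-C6 stands at 25% of its change in bond order. The two forming bonds have made 24% of their change in bond order on average. At the transition state, O9-C6 and C1-C8 are about equally far along. Along the path the bonds change in one stage.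

The blind forecast that the transition state would be early holds: the transition state is early.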